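`Cc1ccc([N:7]=[N+:9]=[N-:1])cc1.O=[N+]([O-])[CH:5]=[CH2:8]>>Cc1ccc([N:7]2[N:9]=[N:1][CH2:8][C@H:5]2[N+](=O)[O-])cc1`

`Clc1ccc([N:7]=[N+:9]=[N-:1])cc1.O=[N+]([O-])[CH:5]=[CH2:8]>>O=[N+]([O-])[C@@H:5]1[N:7](c2ccc(Cl)cc2)[N:9]=[N:1][CH2:8]1`

As drawn, from left to right, either reaction is a 1,3-dipolar cycloaddition of an azide to an alkene.

The alkene partner is the same in the 4-methylphenyl member and the 4-chlorophenyl member: nitroethene, whose C5 carries the nitro group and whose C8 is the methylene end. The other partner in each is an aryl azide, an unbranched chain of three nitrogens in which N7 carries the aryl ring, N9 the formal positive charge and N1 the formal negative charge.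

Two bonds form, with the same labels in the two members. N7-C5 joins the aryl-bearing nitrogen of the azide to the nitro-bearing carbon of the alkene, and N1-C8 joins the terminal nitrogen to the methylene end. No bond is drawn as breaking. C5-C8 drops to a single bond, and N7-N9 drops to a single bond, while N9-N1 is drawn double on each side of the arrow.

The one change lies in the group on N7: 4-methylphenyl in one member, 4-chlorophenyl in the other. The aryl ring is bonded directly to N7, an atom that gains a bond. The methyl group or chlorine atom that tells the two apart stands further off, at the ring position para to the carbon bearing N7.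

Each product is a triazoline, a ring of five atoms running N7, N9, N1, C8, C5, in which the aryl ring and the nitro group stand on neighbouring ring atoms.

One set of geometries, from B3LYP-D3(BJ)/def2-SVP, serves both levels; which barrier is the lower is said only for gaps over 1.0 kcal/mol; all barriers here are electronic energies in the gas phase; the two barriers have the same kind of zero: the separated molecules.

The 4-methylphenyl member's barrier stands at 17.9 kcal/mol and the 4-chlorophenyl member's at 19.2 kcal/mol at M06-2X/def2-TZVP: the 4-methylphenyl member has the lower barrier, by 1.3 kcal/mol.

The barriers at ωB97M-V/def2-TZVP are 16.0 kcal/mol for the 4-methylphenyl member and 17.2 kcal/mol for the 4-chlorophenyl member; the gap is 1.2 kcal/mol, and the lower barrier is the 4-methylphenyl member's.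

With the change of level the 4-methylphenyl member's barrier moves by -1.9 kcal/mol and the 4-chlorophenyl member's by -2.0 kcal/mol; taken as the 4-chlorophenyl member's barrier less the 4-methylphenyl member's, the gap is +1.3 kcal/mol at M06-2X/def2-TZVP and +1.2 kcal/mol at ωB97M-V/def2-TZVP, a move of 0.1 kcal/mol.

Over 648 counted pairs, made of 640 reactions of this class, a gap moves by 0.2 kcal/mol in the median where a barrier moves by 2.3 kcal/mol (sizes alone), and by 0.4 kcal/mol or less in eight pairs of ten; among the 374 pairs with a called gap at M06-2X/def2-TZVP the order is the same at ωB97M-V/def2-TZVP for 353, the other way round for none and too close to call for 21; this pair is one of those counted.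

For a further pair of this class, the gap at M06-2X/def2-TZVP stands for the gap at ωB97M-V/def2-TZVP, give or take 0.4 kcal/mol in eight cases of ten; the barriers themselves move at least twice as far: 2.3 kcal/mol in the median against 0.2 kcal/mol; these numbers leave aside how near either level comes to the truth.

The gap of this pair moves by 0.1 kcal/mol, which lies within the 0.4 kcal/mol that covers eight cases of ten; the order of the two holds, with the 4-methylphenyl member the lower at M06-2X/def2-TZVP as at ωB97M-V/def2-TZVP.

How often such an estimate holds was counted on some computed cases of the class; for further cases it may hold less often.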